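`C[N:5]=[C:1]=O.O[CH:8]=[O:7]`

Reading the groups off the drawing: N5 carries a methyl group, C1 next to it carries a terminal oxygen, and C8 carries a hydrogen and a hydroxyl group, in `C[N:5]=[C:1]=O.O[CH:8]=[O:7]>>C[N:5]1[C:1](=O)[O:7][C@@H:8]1O`. A class here gathers steps in which the same bonds change; in this step a carbon-nitrogen bond forms, a carbon-oxygen bond forms, a carbon-nitrogen double bond becomes a single bond and a carbon-oxygen double bond becomes a single bond; its fellow members are steps that start from two molecules, from a public data set, recomputed here. Of a structure only the changing bonds, and which of them have an atom in common, decide on membership; 9 non-hydrogen atoms is the largest member's size.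

One molecule is methyl isocyanate, a chain running from the methyl carbon through N5 and C1 to the terminal oxygen, with a double bond on each side of C1. The other is formic acid, where C8 is the acid carbon and O7 is its carbonyl oxygen. Two double bonds face each other here, N5-C1 and C8-O7. N5-C8 forms, a new bond from the isocyanate nitrogen to the acid carbon. C1-O7 forms, a new bond from the central isocyanate carbon to the former carbonyl oxygen of the acid. C8-O7 drops to a single bond, and N5-C1 drops to a single bond. At the saddle point, N5, C1, O7 and C8 make up a ring of four atoms. The product has a four-membered ring of two carbons, one nitrogen and one oxygen. In it, N5 bears three carbons, C1 is a ring carbonyl carbon, and C8 is a stereocentre with four different neighbours.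

Both barriers are electronic energies in the gas phase, counted from the separated molecules, on geometries from B3LYP-D3(BJ)/def2-SVP. At M06-2X/def2-TZVP this step's barrier is 33.5 kcal/mol, at ωB97M-V/def2-TZVP 31.5 kcal/mol: a move by -2.0 kcal/mol. Eight of ten of the 88 steps of its class computed alike show a move between -2.3 kcal/mol and -0.9 kcal/mol, with a median of -1.5 kcal/mol: this step lies inside that span. For a next step of this class computed alike, add the class's median to its barrier at M06-2X/def2-TZVP and allow 0.8 kcal/mol either way for the barrier at ωB97M-V/def2-TZVP: it held in eight of ten or more of these steps. With nothing added this step's barriers at M06-2X/def2-TZVP and at ωB97M-V/def2-TZVP lie 2.0 kcal/mol apart; with the median added the sum reads 32.0 kcal/mol and misses by 0.5 kcal/mol: within the allowance. The 88 steps counted include this step.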